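`c1coc(/[CH:8]=[CH:7]/[CH:2]=[CH2:1])c1.C/[CH:9]=[CH:5]\C=O`

The bonds to be made are C1-C5 and C8-C9, and the reaction as drawn places them: `c1coc(/[CH:8]=[CH:7]/[CH:2]=[CH2:1])c1.C/[CH:9]=[CH:5]\C=O>>C[C@H:9]1[C@@H:8](c2ccco2)[CH:7]=[CH:2][CH2:1][C@H:5]1C=O`. As drawn, from left to right, this step is a Diels-Alder reaction. The new bond C1-C5 joins the methylene end of the diene to the carbon bearing the formyl group, and the new bond C8-C9 joins the carbon bearing the furan ring to the carbon bearing the methyl group. No bond breaks outright as drawn. C1-C2 drops to a single bond, C7-C8 drops to a single bond, C5-C9 drops to a single bond, and C2-C7 rises to a double bond. The product, as drawn, has a ring of six carbons: C1, C2, C7, C8, C9 and C5.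

The drawing carries no energy. The saddle point and the minima on both sides were optimised at B3LYP-D3(BJ)/def2-SVP, and every other level discussed here is a single point on those geometries. At the saddle point the reacting atoms form a ring of six atoms, endo with the formyl group as the reference group, and s-cis at the carbonyl group on C5. Two questions are open. How high is the barrier at the level of the geometries? And what do the other two levels give for the same saddle point and the same two sides?

What follows is electronic energy at B3LYP-D3(BJ)/def2-SVP in the gas phase, with each barrier counted from the separated molecules, wherever nothing else is named. The calculation gives a 14.1 kcal/mol barrier above the separated molecules, in electronic energy at B3LYP-D3(BJ)/def2-SVP in the gas phase. For the step from end to end, it yields a reaction energy that comes to -35.1 kcal/mol between the separate, relaxed molecules of the two sides, in electronic energy at B3LYP-D3(BJ)/def2-SVP in the gas phase.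

The first single point to take is the one at PBE0-D3(BJ)/def2-SVP. Its result for the saddle point is a 12.1 kcal/mol barrier above the separated molecules, in electronic energy at PBE0-D3(BJ)/def2-SVP//B3LYP-D3(BJ)/def2-SVP in the gas phase. From B3LYP-D3(BJ)/def2-SVP to PBE0-D3(BJ)/def2-SVP//B3LYP-D3(BJ)/def2-SVP the barrier, counted from the separated molecules, falls by 2.0 kcal/mol; both barriers are in electronic energy in the gas phase. The two ends of the step give a reaction energy that comes to -45.6 kcal/mol between the separate, relaxed molecules of the two sides, in electronic energy at PBE0-D3(BJ)/def2-SVP//B3LYP-D3(BJ)/def2-SVP in the gas phase.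

The second single point is the one at ωB97X-D/def2-SVP. On the same geometries, the saddle point comes out with a 17.3 kcal/mol barrier above the separated molecules, in electronic energy at ωB97X-D/def2-SVP//B3LYP-D3(BJ)/def2-SVP in the gas phase. The two ends of the step here give a reaction energy that comes to -45.8 kcal/mol between the separate, relaxed molecules of the two sides, in electronic energy at ωB97X-D/def2-SVP//B3LYP-D3(BJ)/def2-SVP in the gas phase. From B3LYP-D3(BJ)/def2-SVP to ωB97X-D/def2-SVP//B3LYP-D3(BJ)/def2-SVP the barrier, counted from the separated molecules, rises by 3.2 kcal/mol; both barriers are in electronic energy in the gas phase.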